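We start at the reactant end of the path, where every bond stands as drawn on the left of this scheme: `CC[C:5]#[N+:7][CH2-:9].C[C:1]#[C:8]C1CCC1>>CC[C:5]1=[N:7][CH2:9][C:8](C2CCC2)=[C:1]1C`. Take the first molecule. C5 carries an ethyl group and is triple-bonded to N7, which bears the formal plus charge; N7 is joined to C9, a methylene end with the formal minus charge. Now the second molecule. C1 carries a methyl group, C8 carries a cyclobutyl ring, and C1-C8 is drawn as a triple bond. The right-hand side of the scheme holds a new five-membered ring with one nitrogen in it. Going round that ring we meet C5, N7, C9, C8 and C1. Two bonds form: C5-C1 and C9-C8. C5-N7 and C1-C8 are both drawn double on the right, with the methyl group still on C1 and the cyclobutyl ring still on C8. As drawn, from left to right, this step is a 1,3-dipolar cycloaddition of a nitrile ylide to an alkyne.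

We want heights and bond changes along this path, and we fix our terms for them now. On this board, the setting, unless another is named: electronic energy, B3LYP-D3(BJ)/def2-SVP, the gas phase, with a barrier measured from the complex of the two partners. Alongside it, by bond order is meant the Wiberg bond order in the IAO basis.

Three things are open, and we take them one at a time. Where on the path does the transition state lie? The transition state is reached at 28% of the stretch of the path in which the bonds change. How high does it stand? The calculation finds a 14.4 kcal/mol barrier in electronic energy above the complex of the two partners at B3LYP-D3(BJ)/def2-SVP in the gas phase. Beside it we write a 15.6 kcal/mol barrier in electronic energy above the complex of the two partners at ωB97M-V/def2-TZVP//B3LYP-D3(BJ)/def2-SVP in the gas phase. The path runs in one stage. How far have the bond changes come at that saddle point? Judged by how far the bond changes have come at the transition state, 19% on average (under 40% early, over 60% late), the transition state is early; the per cent of the stretch says where it lies on the way, which is another measure.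

Now we follow the bonds on past the saddle point, with our eyes on the pair C5 and C1 and on the pair C9 and C8. Once 52% of the stretch of the path in which the bonds change lies behind, the electronic energy at B3LYP-D3(BJ)/def2-SVP in the gas phase has come to 5.4 kcal/mol above the complex of the two partners; C5-C1 measures 2.19 Å (bond order 0.51), C9-C8 measures 2.18 Å (0.53). We stay with the same atoms, and we keep C1-C8 in mind as the bond between the two alkyne carbons. Once 97% of that stretch lies behind, the energy has come to -56.2 kcal/mol; C5-C1 measures 1.68 Å (bond order 0.97), C9-C8 measures 1.57 Å (0.97). At 97% of that stretch the path is not yet at its end: the energy there lies 27.3 kcal/mol above the minimum at the product end of the path. In the calculation the step carries a reaction energy of -83.5 kcal/mol in electronic energy between the minima at the two ends of the path at B3LYP-D3(BJ)/def2-SVP in the gas phase.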